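The problem as it is set concerns the step `N[CH:6]1CC[C:4]1(N)[OH:9]>>N[CH2:6]CC[C:4](N)=[O:9]`, in which a four-membered carbon ring opens to a chain with an amide group. How high is the barrier, and what are the lengths of C6-H9, O9-H9 and C6-C4 at the transition state? On the convention of the answer: barriers are counted from the reactant as the data set optimised it on its own; unless something else is named they are given in electronic energy, in the gas phase, at B3LYP-D3/TZVP. The RGD1 data set reports no path followed from this saddle point at a DFT level; it assigned the saddle point to this reaction with a trained classifier; the energies, at B3LYP-D3/TZVP, are the set's own, and the bond orders and charges are ours, at B3LYP-D3(BJ)/def2-SVP on the set's geometries.

The solution begins with the drawn structures. In the reactant, C4 is a ring carbon that bears an amino group and the hydroxyl group made of O9 and H9. Its ring neighbour C6 bears a second amino group and one hydrogen. In the product the ring is open. C6-C4 breaks, O9-H9 breaks and C6-H9 forms, while C4-O9 rises to a double bond. The four reacting atoms C4, O9, H9 and C6 make up a ring of four at the transition state, so the hydrogen is handed over within a small cycle.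

The question of the barrier comes next. The forecaster reasoned that a tight cycle of four atoms would force the hydrogen to shift along a bent line, which should make the barrier high. It reasoned that two features should work against this. The opening of the small carbon ring was expected to release energy soon enough to help the transition state. The forecaster argued that the lone pair of the nitrogen on C4 would stabilise the growing carbonyl character at that carbon. The amino group on C6 was expected to do little for a carbon that the forecaster pictured as mildly carbanion-like. The forecaster concluded that the barrier should lie below what it thought typical of unassisted shifts of this kind.

For this case the calculation gives a 56.4 kcal/mol barrier in electronic energy at B3LYP-D3/TZVP in the gas phase (above the reactant as the data set optimised it on its own). On the height of the barrier: the blind forecast of 41.0 kcal/mol for the barrier in electronic energy at B3LYP-D3/TZVP in the gas phase (above the reactant as the data set optimised it on its own) lies 15.4 kcal/mol under the calculated value. The two sides are set against each other by a reaction energy in electronic energy at B3LYP-D3/TZVP in the gas phase (between the molecules of the two sides, each as the data set optimised it on its own) that comes to -32.0 kcal/mol. For the back reaction the calculation gives a reverse barrier of 88.4 kcal/mol in electronic energy at B3LYP-D3/TZVP in the gas phase (above the product as the data set optimised it on its own).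

The geometry at the saddle point is the second question. The forecaster expected the opening of the ring and the making of the amide to push the carbon-carbon cleavage ahead of the hydrogen transfer. It reasoned that the ring bond should be stretched beyond a normal single bond, while the new bond from carbon to hydrogen would still be long and only partly made.

The calculated saddle point shows lengths of 1.90 Å for C6-H9 and 1.03 Å for O9-H9 and 2.49 Å for C6-C4 at the transition state. On the bond from carbon to hydrogen: the forecast of 1.45 Å for C6-H9 is 0.45 Å shorter than the calculated value. On the ring bond: the forecast of 2.10 Å for C6-C4 is 0.39 Å shorter than the calculated value.

How far each bond has changed is a matter of bond orders, and here by bond order is meant the Wiberg bond order in the IAO basis, by charge the IAO charge, at B3LYP-D3(BJ)/def2-SVP on the data set's geometries. For the ring bond, C6-C4 has made 75% of its change in bond order at the transition state. For the two bonds to hydrogen, O9-H9 has made 27% of its change in bond order, and C6-H9 has made 18% of its change in bond order. The ring bond can be set against each of them: at the transition state, C6-C4 is further along than C6-H9, and C6-C4 is further along than O9-H9 at the transition state. The carbon-oxygen bond shows a C4-O9 bond order of 1.18 at the transition state. The charges at the two carbons of the opened bond are 0.45 e on C4 and -0.38 e on C6. As to the position of the saddle point between the two sides, on average the three forming and breaking bonds stand at 40% of their change in bond order, and this is a central transition state.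

In short: a barrier of 56.4 kcal/mol in electronic energy at B3LYP-D3/TZVP in the gas phase (above the reactant as the data set optimised it on its own); C6-H9 at 1.90 Å and O9-H9 at 1.03 Å and C6-C4 at 2.49 Å at the transition state.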